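Start with what the drawing alone can tell. In `C/[N+:9]([CH2-:8])=[CH:6]\c1ccc(F)cc1`, N9 carries a methyl group and links C6 to C8. C6 bears a hydrogen and a fluorophenyl ring, and it is drawn double to N9. C8 is a bare methylene end with a formal negative charge, and N9 has a formal positive charge. In `FC(F)[C:4]#[CH:2]`, C4 carries the difluoromethyl group and C2 carries only a hydrogen, and the two are joined by a triple bond. So each molecule has two reacting ends that differ, one substituted and one unsubstituted. What has to be known at the outset is how many ways these ends can pair.

Two ways exist. One path goes by the name substituted carbon at substituted carbon: `C/[N+:9]([CH2-:8])=[CH:6]\c1ccc(F)cc1.FC(F)[C:4]#[CH:2]>>C[N:9]1[CH2:8][CH:2]=[C:4](C(F)F)[C@H:6]1c1ccc(F)cc1`. Here C6-C4 forms and C8-C2 forms. The other goes by the name substituted carbon at unsubstituted carbon: `C/[N+:9]([CH2-:8])=[CH:6]\c1ccc(F)cc1.FC(F)[C:4]#[CH:2]>>C[N:9]1[CH2:8][C:4](C(F)F)=[CH:2][C@H:6]1c1ccc(F)cc1`. Here C6-C2 forms and C8-C4 forms. Each path closes a five-membered ring that holds C2, C4, C6, C8 and N9. In both products C6-N9 drops to a single bond, and the triple bond between C2 and C4 is drawn as a double bond. The two products differ in where the difluoromethyl group stands on that double bond: on the ring carbon joined to C6, or on the ring carbon joined to C8.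

Which pairing might the structures point to? The forecaster reasoned that the first molecule would donate into the empty orbital of the second. It reasoned that the donating orbital would be concentrated on C8, because the aryl ring at C6 would spread the charge away from that carbon. The forecaster thought that the difluoromethyl group at C4 would make the accepting orbital larger at C2. The forecaster judged that pairing C8 with C2 would give the best orbital match. That pairing would force C6 onto C4. The forecaster expected that the substituted carbon at substituted carbon path would have the lower barrier.

Energies are given in electronic energy at ωB97M-V/def2-TZVP//B3LYP-D3(BJ)/def2-SVP in the gas phase and a barrier is counted from the separated molecules, unless something else is named. As to the two barriers, the blind forecast that the substituted carbon at substituted carbon path would have the lower barrier does not hold: the barrier in electronic energy above the separated molecules at ωB97M-V/def2-TZVP//B3LYP-D3(BJ)/def2-SVP in the gas phase on the substituted carbon at unsubstituted carbon path, -5.9 kcal/mol, and that on the substituted carbon at substituted carbon path, -5.9 kcal/mol, are about the same.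

That leaves the question of what the two saddle points look like. Each transition state holds a ring of five reacting atoms. The forming bonds come next, and a definition comes with them: by bond order is meant the Wiberg bond order in the IAO basis, at B3LYP-D3(BJ)/def2-SVP. On the path that joins C6 to C4, how far has each new bond come at the saddle point? C6-C4 has made 11% of its change in bond order at the transition state of the substituted carbon at substituted carbon path, and C8-C2 has made 15% of its change in bond order. Do those two shares count as a real difference? C8-C2 and C6-C4 are about equally far along at the transition state of the substituted carbon at substituted carbon path. The same question goes to the path that joins C6 to C2. C6-C2 has made 15% of its change in bond order at the transition state of the substituted carbon at unsubstituted carbon path, and C8-C4 has made 15% of its change in bond order. Here too, at the transition state of the substituted carbon at unsubstituted carbon path, C6-C2 and C8-C4 are about equally far along.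

What does the gap between the two barriers amount to? The barrier in electronic energy above the separated molecules at ωB97M-V/def2-TZVP//B3LYP-D3(BJ)/def2-SVP in the gas phase of the substituted carbon at substituted carbon path and that of the substituted carbon at unsubstituted carbon path lie 0.0 kcal/mol apart, which counts as about the same. On that gap, the substituted carbon at substituted carbon path and the substituted carbon at unsubstituted carbon path lie too close to name a winner.

Does anything at the saddle points set the paths apart? The progress of the forming bonds is one candidate: the mean share of their change in bond order that the two forming bonds have made at the transition state of the substituted carbon at unsubstituted carbon path, 15%, and that at the transition state of the substituted carbon at substituted carbon path, 13%, are about the same. A second candidate is the synchronicity, and the synchronicity at the transition state of the substituted carbon at substituted carbon path, 0.85, is smaller than that at the transition state of the substituted carbon at unsubstituted carbon path, 0.99. Where does the saddle point sit along each path? Here the transition state is early in both paths. And the products? For these, the reaction energy in electronic energy between the separate, relaxed molecules of the two sides at ωB97M-V/def2-TZVP//B3LYP-D3(BJ)/def2-SVP in the gas phase on the substituted carbon at unsubstituted carbon path, -95.6 kcal/mol, and that on the substituted carbon at substituted carbon path, -96.3 kcal/mol, are about the same. One check remains, the barriers from the method that supplied the geometries: the barrier in electronic energy above the separated molecules at B3LYP-D3(BJ)/def2-SVP in the gas phase on the substituted carbon at unsubstituted carbon path, -7.5 kcal/mol, and that on the substituted carbon at substituted carbon path, -8.2 kcal/mol, are about the same.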